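When `C[C:7](C)=[N+:6]=[N-:5]` meets `CCCC[C:2]#[CH:3]`, C7 and N5 each have to make a new bond, and their partners are C2 and C3, the two carbons of the triple bond. No bond has to break outright. What gives way is one double bond and one triple bond: C7-N6 drops to a single bond, and C2-C3 drops to a double bond. N6 stays between C7 and N5, and the ring that closes in the drawn product has five atoms.

The two ends of each molecule differ. C2 carries the butyl chain and C3 carries a hydrogen. C7 carries two methyl groups, and N5 stands at the free end of the chain of three atoms. The two ends can meet the two carbons in two ways.

In one pairing C7 bonds to C3 and N5 bonds to C2: `C[C:7](C)=[N+:6]=[N-:5].CCCC[C:2]#[CH:3]>>CCCC[C:2]1=[CH:3][C:7](C)(C)[N:6]=[N:5]1`. This is the substituted carbon at nitrogen path, and its product is `CCCC[C:2]1=[CH:3][C:7](C)(C)[N:6]=[N:5]1`. Read around that ring: C2, C3, C7, N6, N5, and back to C2. C7 is bonded there to two methyl groups, C3 and N6.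

In the other pairing C7 bonds to C2 and N5 bonds to C3: `C[C:7](C)=[N+:6]=[N-:5].CCCC[C:2]#[CH:3]>>CCCC[C:2]1=[CH:3][N:5]=[N:6][C:7]1(C)C`. This is the substituted carbon at carbon path, and its product is `CCCC[C:2]1=[CH:3][N:5]=[N:6][C:7]1(C)C`. Its ring reads C2, C3, N5, N6, C7, and back to C2. C7 is bonded there to two methyl groups, C2 and N6, and the neighbouring C2 bears the butyl chain.

Three things are open. How far have the new bonds come at each transition state? Do the two new bonds of one path keep better balance than those of the other? And which path comes to the smaller barrier?

Take the substituted carbon at nitrogen path. A ring of five atoms is taking shape among the reacting atoms, and the computed saddle point shows lengths of 2.24 Å for C7-C3 and 2.39 Å for N5-C2 at the transition state of the substituted carbon at nitrogen path. Distances alone give no scale of progress, and for that scale a definition comes in: by bond order is meant the Wiberg bond order in the IAO basis, at B3LYP-D3(BJ)/def2-SVP. The two forming bonds have made 24% of their change in bond order on average at the transition state of the substituted carbon at nitrogen path.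

The substituted carbon at carbon path pairs the atoms the other way, and its saddle point also holds a ring of five reacting atoms. The optimised structure has lengths of 2.31 Å for C7-C2 and 2.28 Å for N5-C3 at the transition state of the substituted carbon at carbon path. On the same scale, the two forming bonds have made 26% of their change in bond order on average.

Now the heights of the two saddle points. Energies are given in electronic energy at ωB97M-V/def2-TZVP//B3LYP-D3(BJ)/def2-SVP in the gas phase and a barrier is counted from the separated molecules, unless something else is named. In the calculation, from the substituted carbon at carbon path to the substituted carbon at nitrogen path the barrier in electronic energy above the separated molecules at ωB97M-V/def2-TZVP//B3LYP-D3(BJ)/def2-SVP in the gas phase goes down by 1.6 kcal/mol, from 14.3 kcal/mol to 12.7 kcal/mol. On that gap, the substituted carbon at nitrogen path is favoured over the substituted carbon at carbon path, of the paths computed.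

What sets the two transition states apart? Start with their place on the path: the transition state is early in both paths. Next comes the share of the bond change made at each saddle point, and here the mean share of their change in bond order that the two forming bonds have made at the transition state of the substituted carbon at carbon path, 26%, and that at the transition state of the substituted carbon at nitrogen path, 24%, are about the same. The balance between the two new bonds of each path is the third question, and the synchronicity at the transition state of the substituted carbon at carbon path, 0.93, is larger than that at the transition state of the substituted carbon at nitrogen path, 0.84.

The products are next. Both rings hold the same atoms, and they differ in where the butyl chain stands relative to the two nitrogens. The reaction energy in electronic energy between the separate, relaxed molecules of the two sides at ωB97M-V/def2-TZVP//B3LYP-D3(BJ)/def2-SVP in the gas phase on the substituted carbon at carbon path, -59.8 kcal/mol, and that on the substituted carbon at nitrogen path, -60.3 kcal/mol, are about the same.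

And how does the gap between the barriers look at the level of the geometries? The barrier in electronic energy above the separated molecules at B3LYP-D3(BJ)/def2-SVP in the gas phase on the substituted carbon at carbon path, 11.6 kcal/mol, is higher than that on the substituted carbon at nitrogen path, 9.9 kcal/mol.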